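A: How high is the barrier for this step on palladium?

B: Start with the drawing. `[Pd+:5]<-1([C@@H:2](C(=O)OC)[CH2:6]c2c(n(C)nc2CC)C(=O)NCc2ccc(cc2)C(F)(F)F)<-[P:4](CCC[P:1]1(C)C)(C)C>>[PdH+:5]<-1<-2(<-[P:1](CCC[P:4]2(C)C)(C)C)<-[CH:2](=[CH:6]1c1c(n(nc1CC)C)C(=O)NCc1ccc(cc1)C(F)(F)F)C(=O)OC`

A: What kind of step is it?

B: The step is the loss of a beta hydrogen from a cationic palladium alkyl to the metal. In the drawing Pd5-H6 forms while C6-H6 breaks; C6 joins Pd5 as part of the bound alkene.

A: What hangs on those carbons?

B: C2 carries a methyl ester. C6 carries a pyrazole ring, and that ring bears an ethyl group, a methyl group on nitrogen and an amide arm ending in a benzene ring with a trifluoromethyl group.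

A: And what sits on the metal?

B: The ligands of Pd5 at the start include bis(dimethylphosphino)propane. It is not drawn, but at the start H6 and C6 are already held by Pd5, an agostic contact. The whole carries a single positive charge, and the counterion was left out.

A: Where do the numbers come from?

B: Behind the coordinates and energies stands OrbMol v2 (a neural network potential). A blind forecast was written down before anyone opened them.

B: The forecaster saw the drawing, the kind of step and a note on the starting form, and no number. It judged the start to be far along the path already, with the stretched C6-H6 bond held to the cationic, electron-hungry metal, and it looked for a small barrier. It then weighed the chelating diphosphine, a strong donor that supported a real hydride, against the poor pairing of H6 opposite P4, which had to cost energy. The new alkene, it reasoned, gained from its ester and pyrazole neighbours but was an electron-poor, weak donor, and the aryl group with its amide arm kept it from sitting snugly on the metal. That balance pointed to a step modestly uphill. A slightly uphill step, it concluded, had a late saddle lying near the product, with Pd5-H6 almost a full hydride bond and C6-H6 largely broken.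

A: What did the calculation find?

B: OrbMol v2 aims to copy ωB97M-V/def2-TZVPD, and a small network taught at that level on like steps corrected its electronic energies.

A: Start with the energies.

B: Gas-phase electronic energy is meant, measured from the first minimum. From there the step crosses a 5.7 kcal/mol barrier. The path started from one initial conformer. The guess for the barrier, 6.5 kcal/mol, ended up 0.8 kcal/mol too high. The second minimum sits 4.1 kcal/mol above the first. The guess for end minus start, 4.5 kcal/mol, turned out 0.4 kcal/mol too high.

A: How far can those energies be trusted?

B: One barrier of the step, forward or back, lies near the method's error. The electronic energies include no zero-point energy, and a hydrogen moves in this step.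

A: Now follow the hydrogen.

B: C6-H6 moves from 1.19 Å in the reactant form to 1.72 Å at the transition state. On C6-H6 at the transition state the forecaster gave 1.50 Å, which is 0.22 Å too short. Pd5-H6 goes from 1.58 Å at the transition state to 1.57 Å in the product form. The guess for Pd5-H6 at the saddle point, 1.62 Å, ended up 0.04 Å too long.

A: And the carbons on the metal?

B: In the reactant form Pd5-C6 is 2.33 Å, at the transition state 2.29 Å. At the saddle point Pd5-C2 stands at 2.18 Å; it is 2.06 Å in the reactant form and 2.29 Å in the product form. C2-C6 measures 1.41 Å at the saddle point, against 1.50 Å in the reactant form and 1.37 Å in the product form.

A: What do the phosphorus atoms do?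

B: Pd5-P4 runs from 2.25 Å in the reactant form to 2.33 Å in the transition structure and to 2.37 Å in the product form. Pd5-P1 runs from 2.32 Å in the reactant form to 2.26 Å in the transition state and to 2.23 Å in the product form.

A: How do the groups lie at the end?

B: On Pd5, C2 lies opposite P1 at the start and the former H6 opposite P4 at the end, and no rearranged form was computed. The bound alkene ends with its two groups on opposite sides of the double bond.

A: What lies outside this path?

B: Just this step of the cycle was computed.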